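Which bonds have to be made and which broken, atom by atom, can be read from the labels on the reaction as drawn: `CC(=O)[N-:7]/[N+:4](C)=[N:3]/C.C/[CH:9]=[CH:5]/OC(F)(F)F>>CC(=O)[N:7]1[N:4](C)[N:3](C)[C@@H:5](OC(F)(F)F)[C@@H:9]1C`. As drawn, from left to right, this step is a 1,3-dipolar cycloaddition of an azimine to an alkene. On the left stands the azimine, a chain of three nitrogens, N7, N4 and N3. N7 carries an acetyl group and the formal negative charge. N4 carries a methyl group and the formal positive charge, and it is joined to N3 by a double bond. N3 carries a methyl group of its own. The partner is an alkene drawn trans, with a methyl group on C9 and a trifluoromethoxy group on C5, and each of these two carbons bears one hydrogen. On the right stands one neutral molecule, a saturated five-membered ring of three nitrogens and two carbons, running N7, N4, N3, C5, C9 and back to N7. N3-C5 and N7-C9 are the new bonds on this side. N3-N4 drops to a single bond, and C5-C9 drops to a single bond, so neither pair comes apart and the formal charges are gone. C5 now holds a ring nitrogen and the oxygen of the trifluoromethoxy group on one carbon, and its nitrogen is the methyl-bearing N3. C9 holds its methyl group and the acetyl-bearing N7. Both carbons are stereocentres in the product, each drawn with a defined configuration. The geometries come from B3LYP-D3(BJ)/def2-SVP and stay the same at both levels; a reaction energy is the difference between the separate, relaxed molecules of the two sides; electronic energies in the gas phase are used throughout. At B3LYP-D3(BJ)/def2-SVP this step's reaction energy is -46.3 kcal/mol; at B3LYP-D3(BJ)/def2-TZVP it is -35.8 kcal/mol; that is a shift of +10.5 kcal/mol. In this class, with 232 steps counted, the shift has a median of +10.0 kcal/mol, eight of ten from +8.5 kcal/mol to +11.5 kcal/mol; this step, one of those counted, lies inside that span. For a further step in this class, the estimate of the reaction energy at B3LYP-D3(BJ)/def2-TZVP is the value at B3LYP-D3(BJ)/def2-SVP plus 10.0 kcal/mol, allowing 1.5 kcal/mol, as far as that span reaches from the median; the margin tells how well the one level can stand in for the other in this class, not how accurate either is. Worked on this step, -46.3 kcal/mol plus 10.0 kcal/mol makes -36.3 kcal/mol; at B3LYP-D3(BJ)/def2-TZVP the calculation gives -35.8 kcal/mol, a gap of 0.5 kcal/mol, inside the margin. With the geometries unchanged, a better level, ωB97M-V/def2-TZVP, gives this step a reaction energy of -47.8 kcal/mol.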